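What can be read off the drawing before any energy is asked for? The reactant `Oc1c[nH:7][cH:8][cH:1]1` is a five-membered ring with one nitrogen, N7, which carries its own hydrogen. C8 stands next to N7 and bears one hydrogen. C1 is the neighbour of C8 on the other side and bears H1. The ring carbon beyond C1 holds the hydroxyl group. In the product `OC1=[C-:1][CH2:8][NH:7][CH+]1` the atom (the former H1) stands on C8, C1 is drawn with a negative formal charge, and the ring carbon between N7 and the hydroxyl-bearing carbon is drawn with a positive one.

Which bonds must change for that? C1-H1 breaks and C8-H1 forms: a hydrogen passes from one ring carbon to its neighbour. At the saddle point C1, H1 and C8 form a three-membered ring of reacting atoms, and N7 stands outside that ring.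

How high is the climb for such a shift, and how much does the answer depend on the level that is asked? A convention has to be fixed before any number is read: barriers are counted from the minimum at the reactant end of the path; unless something else is named they are given in electronic energy, in the gas phase, at B3LYP-D3(BJ)/def2-SVP. The saddle point and the minima on both sides were optimised at that level, and every other level is a single point on those structures.

The sceptic starts with the geometry's own level. For the migration of H1 the calculation finds a 70.2 kcal/mol barrier in electronic energy above the minimum at the reactant end of the path at B3LYP-D3(BJ)/def2-SVP in the gas phase. Where does the path end? The product minimum corresponds to a 59.5 kcal/mol reaction energy in electronic energy between the minima at the two ends of the path at B3LYP-D3(BJ)/def2-SVP in the gas phase.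

What remains when the dispersion term is taken away? The single points then yield a 70.1 kcal/mol barrier in electronic energy above the minimum at the reactant end of the path at B3LYP/def2-SVP//B3LYP-D3(BJ)/def2-SVP in the gas phase, along with a 59.4 kcal/mol reaction energy in electronic energy between the minima at the two ends of the path at B3LYP/def2-SVP//B3LYP-D3(BJ)/def2-SVP in the gas phase. As for the size of that term's effect, at B3LYP-D3(BJ)/def2-SVP, in electronic energy, the D3(BJ) dispersion term moves the barrier, counted from the minimum at the reactant end of the path, by 0.1 kcal/mol, which counts as about the same.

What does the third level say of the same hydrogen shift? Here the computed values are a 69.3 kcal/mol barrier in electronic energy above the minimum at the reactant end of the path at M06-2X/def2-TZVP//B3LYP-D3(BJ)/def2-SVP in the gas phase and a 59.7 kcal/mol reaction energy in electronic energy between the minima at the two ends of the path at M06-2X/def2-TZVP//B3LYP-D3(BJ)/def2-SVP in the gas phase. Set against the geometry's own level, in electronic energy in the gas phase, the change from B3LYP-D3(BJ)/def2-SVP to M06-2X/def2-TZVP//B3LYP-D3(BJ)/def2-SVP moves the barrier, counted from the minimum at the reactant end of the path, by 0.9 kcal/mol, which counts as about the same.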